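What the forecaster could see were the drawn structures, the bonds that change, the level and the medium; what it could not see was any number of the calculation. The step as drawn is `C[C:3](C)=[N+:4](Cc1ccccc1)[BH3-:5]>>C[CH:3](C)[N:4](Cc1ccccc1)[BH2:5]`. The step drawn here, read from left to right, is a hydride shift from boron to carbon in the Lewis adduct of a borane and an imine. The step starts from the Lewis adduct of the borane and the imine, and the B-N bond stays; this calculation treats that adduct alone, in the gas phase.

What do the drawn structures say? On the left N4 bears the benzyl group, a bond to B5 and a double bond to C3, and C3 bears two methyl groups. N4 has a formal positive charge, B5 has a formal negative charge, and H5 is one of the three hydrogens on B5. On the right both formal charges are gone, C3 bears the former H5, and B5 keeps two hydrogens. B5-H5 breaks, H5-C3 forms, and C3-N4 drops to a single bond.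

What would the transition state look like from the structures alone? The forecaster reasoned that a strongly exothermic step should have its transition state on the reactant side. It argued that the cyclic arrangement of B5, N4, C3 and H5 would force both partial bonds to be fairly stretched. The forecaster concluded that the transition state would be central, with roughly symmetric bond orders.

How high should the barrier be, and how long the two bonds? The forecaster pictured H5 as already poised next to C3, and it reasoned from this to its figure for the barrier. The forecaster expected B5-H5 to be stretched from its normal value at the transition state, and it guessed a distance for H5-C3 as well.

How much energy separates the adduct from the product? Energies are given in electronic energy at ωB97M-V/def2-TZVP//B3LYP-D3(BJ)/def2-SVP in the gas phase, unless something else is named, and a barrier is counted from the minimum at the reactant end of the path. The calculation arrives at a reaction energy in electronic energy between the minima at the two ends of the path at ωB97M-V/def2-TZVP//B3LYP-D3(BJ)/def2-SVP in the gas phase that comes to -23.3 kcal/mol.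

How high is the climb from the adduct? The barrier in electronic energy above the minimum at the reactant end of the path in the gas phase, always with the saddle point and the minima on both sides as optimised at B3LYP-D3(BJ)/def2-SVP, comes to 26.8 kcal/mol at B3LYP-D3(BJ)/def2-SVP, 26.5 kcal/mol at B3LYP/6-31G(d), 26.9 kcal/mol at B3LYP-D3(BJ)/6-31G(d), 24.5 kcal/mol at PBE0-D3(BJ)/def2-SVP and 24.9 kcal/mol at ωB97M-V/def2-TZVP. The blind forecast of 18.0 kcal/mol for the barrier in electronic energy above the minimum at the reactant end of the path at ωB97M-V/def2-TZVP//B3LYP-D3(BJ)/def2-SVP in the gas phase came out 6.9 kcal/mol too low.

Does a surrounding continuum change the climb? Going from the gas phase to the SMD (solvation model based on density) continuum model of acetonitrile at B3LYP-D3(BJ)/def2-SVP, in electronic energy, raises the barrier, counted from the reactant at its lowest located minimum, by 3.5 kcal/mol. Likewise, going from the gas phase to the SMD (solvation model based on density) continuum model of toluene at B3LYP-D3(BJ)/def2-SVP, in electronic energy, raises the barrier, counted from the reactant at its lowest located minimum, by 1.9 kcal/mol.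

What kind of path is this? The path has a single stage, and the saddle point carries a single imaginary frequency of 333i cm-1. Which of the two bonds carries that motion? Of the stretching of the two forming and breaking bonds in the imaginary mode, H5-C3 makes up 99%, and of the stretching of the two forming and breaking bonds in the imaginary mode, B5-H5 makes up 1%.

How long are the two bonds at the transition state? On the boron side the calculation starts from B5-H5 measuring 1.22 Å at the reactant end of the path. The optimised structure has B5-H5 measuring 1.26 Å at the transition state. The forecast of 1.38 Å for B5-H5 came out 0.12 Å too long. On the carbon side the same structure shows H5-C3 measuring 1.89 Å. The forecast of 1.50 Å for H5-C3 came out 0.39 Å too short. Next along the path comes H5-C3 measuring 1.10 Å at the product end of the path.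

What charges do the three reacting atoms carry? The charges are IAO charges and the bond orders are of Wiberg's kind, in the IAO basis, at B3LYP-D3(BJ)/def2-SVP. The calculation has B5 with a charge of -0.37 e at the reactant end of the path, then B5 with a charge of -0.28 e at the transition state. Next stands H5 with a charge of -0.04 e at the reactant end of the path, then H5 with a charge of 0.01 e at the transition state. The same comparison gives C3 with a charge of 0.22 e at the reactant end of the path, then C3 with a charge of 0.30 e at the transition state.

How far have the bonds come? The computed structure has an H5-C3 bond order of 0.12 and a B5-H5 bond order of 0.78. Beside them stand a C3-N4 bond order of 1.36 and a B5-N4 bond order of 0.70. H5-C3 has made 12% of its change in bond order, and B5-H5 has made 21% of its change in bond order. On average the two forming and breaking bonds stand at 17% of their change in bond order. As to where the saddle point stands on the path, the blind forecast that the transition state would be central does not hold: the saddle point is early.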